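`[OH:5][CH3:4].[H]/N=N\[C:6](C)=[N:9]\[H]`

Six atoms make up the ring in which the bonds change at the saddle point: H5, O5, C4, H4, C6 and N9. Four of them come from the alcohol `[OH:5][CH3:4]`, in which O5 carries H5 and the neighbouring C4 carries H4. The other two are the ends of the carbon-nitrogen double bond of `[H]/N=N\[C:6](C)=[N:9]\[H]`, where C6 also bears a methyl group and the diazene unit, and N9 bears one hydrogen. The whole step reads `[OH:5][CH3:4].[H]/N=N\[C:6](C)=[N:9]\[H]>>[O:5]=[CH2:4].[H]/N=N\[CH:6](C)[NH2:9]`.

The drawn structures say what has to happen. O5-H5 breaks and H5-N9 forms, which moves the hydroxyl hydrogen to the imine nitrogen. C4-H4 breaks and H4-C6 forms, which moves a hydrogen of the methyl carbon to the imine carbon. Within the alcohol, C4-O5 rises to a double bond, and the fragment leaves as `C=O`. Within the partner, C6-N9 drops to a single bond, and the product is the amine `[H]/N=N\[CH:6](C)[NH2:9]`. The diazene unit and the methyl group on C6 are drawn the same on both sides.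

How high does this six-membered saddle point lie above the two free molecules, and what energy separates the two sides of the equation? An answer needs a convention: unless something else is named, an energy here is an electronic energy at B3LYP-D3(BJ)/def2-SVP in the gas phase, and a barrier is counted from the separated molecules. The geometry's own level yields a barrier in electronic energy above the separated molecules at B3LYP-D3(BJ)/def2-SVP in the gas phase that comes to 20.8 kcal/mol. For the balance of the step the same level has a reaction energy in electronic energy between the separate, relaxed molecules of the two sides at B3LYP-D3(BJ)/def2-SVP in the gas phase that comes to -3.3 kcal/mol.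

What do the other levels make of the same stationary points? The structures stay as they were optimised and are not refined again. The nearest in name omits the dispersion correction and returns a barrier in electronic energy above the separated molecules at B3LYP/def2-SVP//B3LYP-D3(BJ)/def2-SVP in the gas phase that comes to 25.6 kcal/mol. Its reaction energy is a reaction energy in electronic energy between the separate, relaxed molecules of the two sides at B3LYP/def2-SVP//B3LYP-D3(BJ)/def2-SVP in the gas phase that comes to -2.5 kcal/mol. As for the correction itself, at B3LYP-D3(BJ)/def2-SVP, in electronic energy, the D3(BJ) dispersion term lowers the barrier, counted from the separated molecules, by 4.8 kcal/mol.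

Next comes a level with another functional and another basis set, which has a barrier in electronic energy above the separated molecules at M06-2X/def2-TZVP//B3LYP-D3(BJ)/def2-SVP in the gas phase that comes to 30.5 kcal/mol. Against the starting value, in electronic energy in the gas phase, the change from B3LYP-D3(BJ)/def2-SVP to M06-2X/def2-TZVP//B3LYP-D3(BJ)/def2-SVP raises the barrier, counted from the separated molecules, by 9.7 kcal/mol. The step's balance is then a reaction energy in electronic energy between the separate, relaxed molecules of the two sides at M06-2X/def2-TZVP//B3LYP-D3(BJ)/def2-SVP in the gas phase that comes to -1.1 kcal/mol.

The remaining level keeps that second basis set and produces a barrier in electronic energy above the separated molecules at ωB97M-V/def2-TZVP//B3LYP-D3(BJ)/def2-SVP in the gas phase that comes to 31.0 kcal/mol. It assigns the step a reaction energy in electronic energy between the separate, relaxed molecules of the two sides at ωB97M-V/def2-TZVP//B3LYP-D3(BJ)/def2-SVP in the gas phase that comes to -2.1 kcal/mol. Set beside the geometry's own level, in electronic energy in the gas phase, the change from B3LYP-D3(BJ)/def2-SVP to ωB97M-V/def2-TZVP//B3LYP-D3(BJ)/def2-SVP raises the barrier, counted from the separated molecules, by 10.2 kcal/mol.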